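What is the barrier of the step `C=C/[CH:6]=[N+:2](/C)[O-:7].c1coc([C:5]#[CH:1])n1>>C=C[C@@H:6]1[N:2](C)[O:7][C:5](c2ncco2)=[CH:1]1`, and how does its value depend on the kind of energy, the level of theory and the solvent?

In the left-hand reactant, C6 carries a vinyl group and a hydrogen and is double-bonded to N2. N2 bears a methyl group and a formal positive charge, and O7 on N2 bears a formal negative charge. In the other reactant, C1 is the terminal alkyne carbon with its hydrogen, and C5 carries an oxazole ring, attached through the ring carbon that lies between the ring oxygen and the ring nitrogen. Two bonds form, C6-C1 and O7-C5, and a ring of the five atoms C6, N2, O7, C5 and C1 closes. C6-N2 drops to a single bond, and C1-C5 drops from a triple to a double bond. As drawn, from left to right, this step is a 1,3-dipolar cycloaddition of a nitrone to an alkyne.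

The forecaster reasoned that the vinyl group would conjugate with the dipole and that losing this conjugation at C6 would push the barrier up. The forecaster expected the oxazole ring to lower the alkyne orbitals and to pull the barrier down. It judged that these two effects would roughly cancel. The forecaster reasoned that new single bonds in place of pi bonds would make the step run downhill. It also thought that the lost conjugation of the dipole would trim this gain slightly.

For the numbers, here the level is ωB97M-V/def2-TZVP//B3LYP-D3(BJ)/def2-SVP in the gas phase, energies are told in electronic energy and a barrier is measured from the separated molecules, save where something else is named. The calculation gives a 13.3 kcal/mol barrier above the separated molecules, in electronic energy at ωB97M-V/def2-TZVP//B3LYP-D3(BJ)/def2-SVP in the gas phase. The blind forecast of 16.0 kcal/mol for the barrier in electronic energy above the separated molecules at ωB97M-V/def2-TZVP//B3LYP-D3(BJ)/def2-SVP in the gas phase came out 2.7 kcal/mol too high.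

Now the kinds of energy, in turn. With zero-point energy included, the step has a 14.0 kcal/mol barrier above the separated molecules, in electronic energy with zero-point energy at ωB97M-V/def2-TZVP//B3LYP-D3(BJ)/def2-SVP in the gas phase. The enthalpy entry is a 13.6 kcal/mol barrier above the separated molecules, in enthalpy at ωB97M-V/def2-TZVP//B3LYP-D3(BJ)/def2-SVP in the gas phase. Next comes the quantity that enters the rate constant in transition state theory. Here the step has a 26.1 kcal/mol barrier above the separated molecules, in free energy (harmonic, 1 atm) at ωB97M-V/def2-TZVP//B3LYP-D3(BJ)/def2-SVP in the gas phase. The treatment of low modes then brings a 27.2 kcal/mol barrier above the separated molecules, in free energy (low modes after Grimme, 1 atm) at ωB97M-V/def2-TZVP//B3LYP-D3(BJ)/def2-SVP in the gas phase. With the other standard state, the harmonic treatment comes to a 24.2 kcal/mol barrier above the separated molecules, in free energy (harmonic, 1 M) at ωB97M-V/def2-TZVP//B3LYP-D3(BJ)/def2-SVP in the gas phase. Its partner with treated low modes is a 25.3 kcal/mol barrier above the separated molecules, in free energy (low modes after Grimme, 1 M) at ωB97M-V/def2-TZVP//B3LYP-D3(BJ)/def2-SVP in the gas phase.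

The next question is the level of theory. On the same geometries, keeping the structures of the saddle point and of the minima on both sides as B3LYP-D3(BJ)/def2-SVP gave them, the barrier in electronic energy above the separated molecules in the gas phase is 9.7 kcal/mol at B3LYP-D3(BJ)/def2-SVP, 8.8 kcal/mol at B3LYP-D3(BJ)/6-31G(d), 14.4 kcal/mol at ωB97X-D/6-311+G(d,p), 16.0 kcal/mol at ωB97X-D/def2-TZVP and 13.3 kcal/mol at ωB97M-V/def2-TZVP. Each can be set against the level that supplied the geometries. Going from B3LYP-D3(BJ)/def2-SVP to B3LYP-D3(BJ)/6-31G(d)//B3LYP-D3(BJ)/def2-SVP, in electronic energy in the gas phase, moves the barrier, counted from the separated molecules, by 0.9 kcal/mol: the two values count as about the same. Going from B3LYP-D3(BJ)/def2-SVP to ωB97X-D/6-311+G(d,p)//B3LYP-D3(BJ)/def2-SVP, in electronic energy in the gas phase, raises the barrier, counted from the separated molecules, by 4.7 kcal/mol. Going from B3LYP-D3(BJ)/def2-SVP to ωB97X-D/def2-TZVP//B3LYP-D3(BJ)/def2-SVP, in electronic energy in the gas phase, raises the barrier, counted from the separated molecules, by 6.3 kcal/mol.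

Solvent comes next, first acetonitrile and then toluene. The barrier, counted from the separated molecules, rises by 2.5 kcal/mol on the way from the gas phase into a conductor-like polarizable continuum model of acetonitrile, at B3LYP-D3(BJ)/def2-SVP, in electronic energy. The barrier, counted from the separated molecules, rises by 1.9 kcal/mol on the way from the gas phase into the SMD (solvation model based on density) continuum model of acetonitrile, at B3LYP-D3(BJ)/def2-SVP, in electronic energy. The barrier, counted from the separated molecules, rises by 1.4 kcal/mol on the way from the gas phase into a conductor-like polarizable continuum model of toluene, at B3LYP-D3(BJ)/def2-SVP, in electronic energy. The barrier, counted from the separated molecules, rises by 1.5 kcal/mol on the way from the gas phase into the SMD (solvation model based on density) continuum model of toluene, at B3LYP-D3(BJ)/def2-SVP, in electronic energy.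

The step leads to the ring product. The path ends with a -41.3 kcal/mol reaction energy between the minima at the two ends of the path, in electronic energy at ωB97M-V/def2-TZVP//B3LYP-D3(BJ)/def2-SVP in the gas phase. The geometry's own method gives a -34.9 kcal/mol reaction energy between the minima at the two ends of the path, in electronic energy at B3LYP-D3(BJ)/def2-SVP in the gas phase. The separated molecules show a -47.5 kcal/mol reaction energy between the separate, relaxed molecules of the two sides, in electronic energy at ωB97M-V/def2-TZVP//B3LYP-D3(BJ)/def2-SVP in the gas phase. The blind forecast of -38.0 kcal/mol for the reaction energy in electronic energy between the separate, relaxed molecules of the two sides at ωB97M-V/def2-TZVP//B3LYP-D3(BJ)/def2-SVP in the gas phase came out 9.5 kcal/mol too high.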